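`[CH2:8]=[NH+:3][CH2-:5].CCC[C:9]1=[CH:2]CCC1`

The ring in which the bonds change holds five atoms, C8, N3, C5, C2 and C9, and they stand labelled in the reaction as drawn: `[CH2:8]=[NH+:3][CH2-:5].CCC[C:9]1=[CH:2]CCC1>>CCC[C@:9]12CCC[C@H:2]1[CH2:5][NH:3][CH2:8]2`. Two bonds form, C8-C9 and C5-C2. C8-N3 drops to a single bond, and C9-C2 drops to a single bond. C9 carries a propyl chain, and C2 carries a hydrogen.

As drawn, from left to right, this step is a 1,3-dipolar cycloaddition of an azomethine ylide to an alkene. The ring that holds the reacting double bond sits under the dipole's middle atom, and the group on that ring's reacting carbon points away from that atom.

How high is the barrier of this step? A sceptic asks what that question leaves open: which kind of energy, and counted from where? A convention has to come first: unless something else is named, an energy here is an electronic energy at ωB97M-V/def2-TZVP on geometries from B3LYP-D3(BJ)/def2-SVP in the gas phase and a barrier is counted from the separated molecules. On that footing, the calculation gives a barrier that comes to 3.6 kcal/mol in electronic energy above the separated molecules at ωB97M-V/def2-TZVP//B3LYP-D3(BJ)/def2-SVP in the gas phase.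

What do the vibrations bring to the saddle point? With the zero-point term included, the figure is a barrier that comes to 5.4 kcal/mol in electronic energy with zero-point energy above the separated molecules at ωB97M-V/def2-TZVP//B3LYP-D3(BJ)/def2-SVP in the gas phase. Enthalpy is the next kind to examine, and it comes out as a barrier that comes to 4.6 kcal/mol in enthalpy above the separated molecules at ωB97M-V/def2-TZVP//B3LYP-D3(BJ)/def2-SVP in the gas phase.

Does a free energy tell another story? The harmonic treatment yields a barrier that comes to 17.6 kcal/mol in free energy (harmonic, 1 atm) above the separated molecules at ωB97M-V/def2-TZVP//B3LYP-D3(BJ)/def2-SVP in the gas phase. The low modes are a matter of treatment, so that choice needs checking too. Their handling after Grimme yields a barrier that comes to 17.8 kcal/mol in free energy (low modes after Grimme, 1 atm) above the separated molecules at ωB97M-V/def2-TZVP//B3LYP-D3(BJ)/def2-SVP in the gas phase.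

One more thing has to be known about any free energy. Its standard state is the reference concentration or pressure at which each species is taken to stand, and for dissolved molecules that reference is a fixed molar concentration. The harmonic figure on the molar footing is a barrier that comes to 15.7 kcal/mol in free energy (harmonic, 1 M) above the separated molecules at ωB97M-V/def2-TZVP//B3LYP-D3(BJ)/def2-SVP in the gas phase. With the low modes after Grimme, the molar footing brings a barrier that comes to 15.9 kcal/mol in free energy (low modes after Grimme, 1 M) above the separated molecules at ωB97M-V/def2-TZVP//B3LYP-D3(BJ)/def2-SVP in the gas phase.

Must the count begin at the separated molecules? The two partners also form a complex, a minimum at the reactant end of the path and a starting point of its own. Taken from there, the saddle point stands at a barrier that comes to 6.9 kcal/mol in electronic energy above the complex of the two partners at ωB97M-V/def2-TZVP//B3LYP-D3(BJ)/def2-SVP in the gas phase. The free-energy count from that complex, with low modes after Grimme on the molar footing, brings a barrier that comes to 11.0 kcal/mol in free energy (low modes after Grimme, 1 M) above the complex of the two partners at ωB97M-V/def2-TZVP//B3LYP-D3(BJ)/def2-SVP in the gas phase.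

How far apart do the two zeros lie? Counted from the complex of the two partners the barrier in electronic energy at B3LYP-D3(BJ)/def2-SVP in the gas phase is 4.3 kcal/mol higher than counted from the separated molecules. One caution: in a basis of this size each partner borrows the other's basis functions once the two are close, which lowers the complex and the transition state by a few kcal/mol against the separated molecules (basis-set superposition).

Where does the step lead? The path ends with a -67.1 kcal/mol reaction energy in electronic energy between the minima at the two ends of the path at ωB97M-V/def2-TZVP//B3LYP-D3(BJ)/def2-SVP in the gas phase. The step also shows a -58.8 kcal/mol reaction energy in electronic energy between the minima at the two ends of the path at B3LYP-D3(BJ)/def2-SVP in the gas phase.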